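Two bonds have to break in `C[C:5]1=[C:10](c2ccccc2)[C@:11]2(Cl)[C:1](=O)[O:9][C@H:2]1[CH:3]=[CH:4]2>>O=[C:1]=[O:9].C[c:5]1[cH:2][cH:3][cH:4][c:11](Cl)[c:10]1-c1ccccc1`: C11-C1 and C2-O9. No new bond between atoms that start apart has to be made; the other changes on the drawing are changes of bond order.

Reading the reactant by its labels: C11 and C2 are the two atoms where three bridges meet. One bridge is C1 and O9, with C1 also carrying the carbonyl oxygen. One is C3 and C4, joined by a double bond. The third is C5 and C10, also joined by a double bond, with the methyl group on C5 and the phenyl group on C10. C11 carries the chlorine, and C2 carries a hydrogen and O9. Any two bridges close a six-membered ring.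

Cut both bonds and the bridge of C1 and O9 leaves as carbon dioxide, where O9-C1 rises to a double bond. The other fragment keeps C2, C3, C4, C11, C10 and C5 in one ring, now a benzene ring, with C10 and its phenyl group between C5 and C11. In that ring C11-C4, C11-C10, C3-C2 and C2-C5 gain double-bond character. C4-C3 and C10-C5, the two double bonds of the reactant, become ring bonds of the benzene. The chlorine, methyl and phenyl groups stay on their carbons.

The step drawn here, read from left to right, is a retro-Diels-Alder loss of carbon dioxide from the bicyclic adduct of a 2-pyrone and an alkyne.

Conventions for these notes: unless something else is named, an energy here is an electronic energy at B3LYP-D3(BJ)/def2-SVP in the gas phase, and a barrier is counted from the minimum at the reactant end of the path. Bond orders are Wiberg bond orders in the IAO basis.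

Two labels to track from here on. Watch C11-C1 and C2-O9: at 23% of the stretch of the path in which the bonds change the electronic energy at B3LYP-D3(BJ)/def2-SVP in the gas phase is 12.0 kcal/mol above the minimum at the reactant end of the path, with C11-C1 at 1.69 Å (bond order 0.73), C2-O9 at 1.79 Å (0.62).

Where does the transition state lie? The transition state comes at 35% of the stretch of the path in which the bonds change. Judged by how far the bond changes have come, the transition state is early. The path has a single stage.

How high does the transition state stand? The climb comes out as a 14.1 kcal/mol barrier in electronic energy above the minimum at the reactant end of the path at B3LYP-D3(BJ)/def2-SVP in the gas phase, beside a 19.1 kcal/mol barrier in electronic energy above the minimum at the reactant end of the path at ωB97M-V/def2-TZVP//B3LYP-D3(BJ)/def2-SVP in the gas phase.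

Then C11-C1 and C2-O9 once more: at 98% of the stretch of the path in which the bonds change the electronic energy at B3LYP-D3(BJ)/def2-SVP in the gas phase is 25.5 kcal/mol below the minimum at the reactant end of the path, with C11-C1 at 2.41 Å (bond order 0.07), C2-O9 at 2.34 Å (0.03). The point at 98% of that stretch is not the path's end: its energy stands 28.6 kcal/mol above the minimum at the product end of the path. For the step as drawn the calculation gives a -54.1 kcal/mol reaction energy in electronic energy between the minima at the two ends of the path at B3LYP-D3(BJ)/def2-SVP in the gas phase.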